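I start with the bonds in `CS[C:5](=[S:2])[O:7][C@@H:8](C)[CH2:1]C(C)C>>CS[C:5]([SH:2])=[O:7].CC(C)/[CH:1]=[CH:8]/C`: H1-S2 has to form, H1-C1 has to break, and C8-O7 has to break. As drawn, from left to right, this step is a Chugaev elimination. Now I read the reactant, `CS[C:5](=[S:2])[O:7][C@@H:8](C)[CH2:1]C(C)C`. C5 is double-bonded to S2. C5 is also single-bonded to O7 and to the sulfur of the methylthio group. O7 leads on to C8, which is drawn as a stereocentre. C8 carries a methyl group and C1. C1 carries an isopropyl group and H1.

Next I read the two products. One is `CS[C:5]([SH:2])=[O:7]`, where S2 carries the former H1 and O7 sits on C5 as a carbonyl oxygen. The other is `CC(C)/[CH:1]=[CH:8]/C`, with the isopropyl group on C1 and the methyl group on C8, drawn trans across the new double bond. So one hydrogen has to move, and one carbon-oxygen bond has to go. C1-C8 rises to a double bond. O7-C5 rises to a double bond. C5-S2 drops to a single bond. The methylthio group stays where it is.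

I trace the atoms H1, S2, C5, O7, C8, C1 and back to H1. At the transition state the reacting atoms form a ring of six atoms. That fixes the atoms, and I can turn to the path.

I need my yardsticks now. The bond orders are of Wiberg's kind, in the IAO basis. Barriers are counted from the minimum at the reactant end of the path; unless something else is named they are given in electronic energy, in the gas phase, at B3LYP-D3(BJ)/def2-SVP.

I look at H1, placed between C1 and S2, and at C8-O7. At 25% of the stretch of the path in which the bonds change the electronic energy at B3LYP-D3(BJ)/def2-SVP in the gas phase is 24.6 kcal/mol above the minimum at the reactant end of the path, with H1-S2 at 2.11 Å (bond order 0.09), H1-C1 at 1.11 Å (0.82), C8-O7 at 1.84 Å (0.59).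

Where does the transition state lie on this stretch? The transition state lies at 55% of the stretch of the path in which the bonds change.

How high is it? The computed answer is a barrier in electronic energy above the minimum at the reactant end of the path at B3LYP-D3(BJ)/def2-SVP in the gas phase that comes to 30.7 kcal/mol. Beside it stands a barrier in electronic energy above the minimum at the reactant end of the path at ωB97M-V/def2-TZVP//B3LYP-D3(BJ)/def2-SVP in the gas phase that comes to 36.4 kcal/mol.

Do the bonds change together or one after the other? Along the path C8-O7 changes before H1-S2, and along the path H1-C1 lags behind C8-O7.

How far have the three forming and breaking bonds come at the transition state? The three forming and breaking bonds have made 45% of their change in bond order at the transition state, on average: by that measure (under 40% early, over 60% late) it is central; where it lies on the way, in per cent of the stretch, is another measure. The path has a single stage.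

Now I look at H1 and C8-O7 once more. At 76% of the stretch of the path in which the bonds change the electronic energy at B3LYP-D3(BJ)/def2-SVP in the gas phase is 22.6 kcal/mol above the minimum at the reactant end of the path, with H1-S2 at 1.40 Å (bond order 0.80), H1-C1 at 1.72 Å (0.14), C8-O7 at 2.29 Å (0.06).

At 76% of that stretch the path is not yet at its end: the energy there lies 16.4 kcal/mol above the minimum at the product end of the path. The calculation gives a reaction energy of 6.2 kcal/mol in electronic energy between the minima at the two ends of the path at B3LYP-D3(BJ)/def2-SVP in the gas phase.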